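`C[C:4]#[N+:2][N-:10]/[CH:5]=[C:1](/Oc1ccccc1)[CH3:9]`

The bonds that have to be made and broken are H9-C4, which forms, and H9-C9, which breaks, in `C[C:4]#[N+:2][N-:10]/[CH:5]=[C:1](/Oc1ccccc1)[CH3:9]>>C/[CH:4]=[N:2]/[N:10]=[CH:5]\[C:1](Oc1ccccc1)=[CH2:9]`. On the left, C9 is a methyl carbon on C1, and C4 is the nitrile carbon, which bears a methyl group of its own. N2 carries the formal positive charge and N10 the formal negative charge. The chain that links the two carbons runs through C1, C5, N10 and N2. The phenoxy group stands on C1 on both sides of the arrow. From left to right, C9-C1 rises to a double bond, C5-N10 rises to a double bond and C1-C5 drops to a single bond, while N2-C4, drawn triple on the left, is drawn double on the right. As drawn, from left to right, this step is a [1,6] shift of hydrogen from a methyl group, cis to the dipole on the far carbon of the vinyl group, to the nitrile carbon of an N-vinyl nitrile imine, giving an azine. This shift is one of two rival steps of this nitrile imine, and this calculation does not show it to beat the other, ring closure to a 4H-pyrazole.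

The saddle point and the minima on both sides were optimised at B3LYP-D3(BJ)/def2-SVP in the gas phase, and every other level here is a single point on those structures. How high does the saddle point stand over the nitrile imine at each level? How much energy separates the azine from the nitrile imine? And how far apart do the levels put the barrier?

Throughout, energies are given in electronic energy at B3LYP-D3(BJ)/def2-SVP in the gas phase and a barrier is counted from the minimum at the reactant end of the path, unless something else is named. For the shift of H9, the geometry's own level gives a 19.8 kcal/mol barrier above the minimum at the reactant end of the path, in electronic energy at B3LYP-D3(BJ)/def2-SVP in the gas phase. The single point with the same functional and a different basis set yields an 18.9 kcal/mol barrier above the minimum at the reactant end of the path, in electronic energy at B3LYP-D3(BJ)/6-31G(d)//B3LYP-D3(BJ)/def2-SVP in the gas phase. Keeping that basis set and changing the functional, the calculation arrives at a 22.2 kcal/mol barrier above the minimum at the reactant end of the path, in electronic energy at M06-2X/6-31G(d)//B3LYP-D3(BJ)/def2-SVP in the gas phase.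

Now the two ends of the path. The geometry's own level assigns the azine a reaction energy that comes to -22.2 kcal/mol between the minima at the two ends of the path, in electronic energy at B3LYP-D3(BJ)/def2-SVP in the gas phase. The single point with the different basis set brings a reaction energy that comes to -24.6 kcal/mol between the minima at the two ends of the path, in electronic energy at B3LYP-D3(BJ)/6-31G(d)//B3LYP-D3(BJ)/def2-SVP in the gas phase. With the different functional as well, the azine has a reaction energy that comes to -26.3 kcal/mol between the minima at the two ends of the path, in electronic energy at M06-2X/6-31G(d)//B3LYP-D3(BJ)/def2-SVP in the gas phase.

There remains the barrier at each single-point level, set against the geometry's own level, in the same order. In electronic energy in the gas phase, the change from B3LYP-D3(BJ)/def2-SVP to B3LYP-D3(BJ)/6-31G(d)//B3LYP-D3(BJ)/def2-SVP moves the barrier, counted from the minimum at the reactant end of the path, by 0.9 kcal/mol: the two values count as about the same. In electronic energy in the gas phase, the change from B3LYP-D3(BJ)/def2-SVP to M06-2X/6-31G(d)//B3LYP-D3(BJ)/def2-SVP raises the barrier, counted from the minimum at the reactant end of the path, by 2.4 kcal/mol.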